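`COc1cc(F)ccc1-c1cncc(C[N@H+:7](C2CC2)[C@@:4](Oc2ccccc2)(OC(C)(C)C)[O-:8])n1.[nH:6]1cccc[c:2]1=[O:1]`

Question: what barrier does the step below have, and what lengths do O8-H6 and N6-H6 reach at the saddle point?

The forecaster could see the structures, the bonds that change, the level, the medium and the question, and it could see no number of the calculation. The step as drawn is `COc1cc(F)ccc1-c1cncc(C[N@H+:7](C2CC2)[C@@:4](Oc2ccccc2)(OC(C)(C)C)[O-:8])n1.[nH:6]1cccc[c:2]1=[O:1]>>COc1cc(F)ccc1-c1cncc(n1)C[N:7]([C@@:4](Oc1ccccc1)(OC(C)(C)C)[OH:8])C1CC1.c1cc[n:6][c:2]([OH:1])c1`.

In kind, the step is a proton relay by way of 2-pyridone which converts a zwitterionic tetrahedral adduct into the neutral form.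

In the substrate, C4 carries O8, a phenoxy group, a tert-butoxy group and N7. N7 bears H7 and a formal positive charge, and O8 bears a formal negative charge. In the pyridone, H6 is bonded to N6, and O1 is the carbonyl oxygen on C2. O8-H6 and H7-O1 form; N7-H7 and N6-H6 break.

The forecaster reasoned that the charge-separated adduct should be very unstable in the gas phase because nothing would screen the neighbouring charges. The forecaster expected the step to run strongly downhill despite a small cost for turning the pyridone into its hydroxy tautomer. It reasoned that this drive should ease the barrier, and that hydrogens moving between electronegative atoms should need little heavy-atom reorganisation. The forecaster also thought that the zero-point loss in the transferring modes should flatten the free energy barrier further.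

For the two lengths, the forecaster pictured the proton motions as asynchronous. It argued that the bare alkoxide O8 should be strongly basic, so H6 should run ahead of H7. It expected H6 at the saddle point to lie past the midpoint and closer to O8 than to N6. The bond from N6 to H6 should be clearly stretched, and the bond from O8 to H6 should be nearly formed.

OrbMol v2 (a neural network potential) gave both energies and geometries.

For the energies, the scale is gas-phase free energy (298 K and 1 atm, low modes after Grimme), from the minimum on the reactant side; at the start of the path the molecules lie together as one complex.

The step has a -0.5 kcal/mol reaction energy between the minima at either end, with the products still together as one complex. At this level, and between these minima, the step is less downhill than the forecaster expected. The calculation gives a barrier that comes to 2.7 kcal/mol. The blind guess of 2.5 kcal/mol for the barrier ended up 0.2 kcal/mol too low. A single conformer and arrangement of the partners was followed, and a lower one is not ruled out.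

Now the geometry. The reactants have N7-H7 measuring 1.05 Å at the start of the path and N6-H6 measuring 1.05 Å at the path's start. The products have O8-H6 measuring 0.99 Å at the path's product end and H7-O1 measuring 1.00 Å at the end of the path.

Between these two pictures stands the optimised saddle point, with an O8-H6 separation of 1.14 Å at the saddle point. The guess of 1.12 Å for O8-H6 ended up 0.02 Å too short.

The bonds to H7 appear there as N7-H7 measuring 1.11 Å in the transition structure and H7-O1 measuring 1.47 Å in the transition structure.

For the state of the bonds, bond orders are Wiberg values, computed with GFN2-xTB. Around H6, the saddle point shows an O8-H6 bond order of 0.51 in the transition structure and an N6-H6 bond order of 0.35. Around H7, it shows an N7-H7 bond order of 0.68 and an H7-O1 bond order of 0.21. The two bonds between heavy atoms show a C4-O8 bond order of 1.14 and an O1-C2 bond order of 1.38.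

There remains the breaking bond to H6, where the saddle point has N6-H6 at 1.36 Å at the transition state. The forecast of 1.38 Å for N6-H6 turned out 0.02 Å too long. The potential approximates ωB97M-V/def2-TZVPD. The energy of the saddle point was lowered by three tenths of a kcal/mol, to match DFT on steps of this kind.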